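`C[C@@H]1C[C@:8]2(C)[N:7]=[N:1][C@H:6]1[N:2]=[N:3]2>>C[C@@H]1C[C:8](C)=[N:7][N:1]=[CH:6]1.[N:2]#[N:3]`

`C[C@@:8]12C[C@@H](C3CCC3)[C@@H:6]([N:1]=[N:7]1)[N:2]=[N:3]2>>C[C:8]1=[N:7][N:1]=[CH:6][C@H](C2CCC2)C1.[N:2]#[N:3]`

The two reactions shown share their class: either one, taken from left to right as drawn, is a retro-Diels-Alder loss of dinitrogen from the bridged adduct of an azine and an alkene or allene.

Same in the methyl member and the cyclobutyl member: the left-hand side is one bicyclic molecule with C8 and C6 as bridgeheads. Three two-atom bridges join them: N7 double-bonded to N1, N3 double-bonded to N2, and a bridge of two carbons. C8 also carries a methyl group of its own on both sides; that one is not the changed group. The right-hand side is two molecules: a six-membered ring and dinitrogen. The ring holds C8, N7, N1, C6 and the two bridge carbons; the dinitrogen is N2 and N3. C8-N3 and N2-C6 break. C8-N7 and C6-N1 rise to double bonds, N1-N7 drops to a single bond, and N3-N2 rises to a triple bond.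

The one changed group: a methyl group in the methyl member, a cyclobutyl group in the cyclobutyl member. On the left-hand side it sits on the bridge carbon bonded to C6, next to an atom whose bonds change and not on one. The other bridge carbon, a methylene, lies between it and C8. On the right-hand side it sits on that same ring carbon, next to C6, which now has its double bond to N1.

Either member's reaction energy is a difference between the separate, relaxed molecules of the two sides: right-hand side less left-hand side; a difference of 1.0 kcal/mol or less is too close to call; above that, the lower reaction energy is the more negative or less positive one; the reaction energies compared are electronic ones, for the gas phase; reactants and products keep the structures optimised at B3LYP-D3(BJ)/def2-SVP, at whichever level their energy is computed.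

At B3LYP/def2-SVP the reaction energy of the methyl member is -37.7 kcal/mol and that of the cyclobutyl member -35.7 kcal/mol, so that the methyl member lies 2.0 kcal/mol lower.

For the reaction energy at B3LYP-D3(BJ)/def2-SVP the calculation returns -32.2 kcal/mol for the methyl member and -31.8 kcal/mol for the cyclobutyl member: too close to call, the difference being 0.4 kcal/mol.

The difference, the cyclobutyl member's reaction energy less the methyl member's, is itself a reaction energy: that of a formal exchange, the cyclobutyl member's reaction run forwards and the methyl member's run backwards.

From B3LYP/def2-SVP to B3LYP-D3(BJ)/def2-SVP, +5.5 kcal/mol is the shift of the methyl member's reaction energy and +3.9 kcal/mol that of the cyclobutyl member's: the difference goes from +2.0 kcal/mol to +0.4 kcal/mol, a change of 1.6 kcal/mol.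

Within the class (416 counted pairs from 385 reactions), 0.3 kcal/mol is the median size of a difference's change, 5.3 kcal/mol that of a reaction energy's shift; in eight pairs out of ten the change is 0.6 kcal/mol or less; ranking is possible at B3LYP/def2-SVP for 199 pairs: at B3LYP-D3(BJ)/def2-SVP the ranking comes out the same in 170, opposite in none, too close to call in 29; the pairs counted for the class include this pair.

Looking ahead to the next pair of this class, estimate the difference at B3LYP-D3(BJ)/def2-SVP by the one at B3LYP/def2-SVP; eight times out of ten the two lie within 0.6 kcal/mol; of the 199 ranked pairs the ranking survives in 170; a difference changes by 0.3 kcal/mol in the median, a reaction energy on its own shifts by 5.3 kcal/mol: at least twice as much; agreement between the two settings is counted; the accuracy of either level is a separate matter.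

Held against that rule, this pair's difference changes by 1.6 kcal/mol, outside the rule's 0.6 kcal/mol; and a ranking is possible at B3LYP/def2-SVP (the methyl member lower) but not at B3LYP-D3(BJ)/def2-SVP.

How often such an estimate holds was counted on some computed cases of the class; for further cases it may hold less often.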